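Which bonds are new in this step, and between which atoms? Start with the groups on the reacting atoms in the reaction as drawn, `C[C:8](=[O:6])[CH:9]=[C:2]=[O:1].Br[C:4]#[CH:5]>>C[c:8]1[o:6][c:4](Br)[cH:5][c:2](=[O:1])[cH:9]1`. As drawn, from left to right, this step is a [4+2] cycloaddition of an alpha-oxoketene with an alkyne to a 4H-pyran-4-one. The first reactant is `C[C:8](=[O:6])[CH:9]=[C:2]=[O:1]`: C8 carries a methyl group and the carbonyl oxygen O6, while C9, bearing one hydrogen, links C8 to the ketene carbon C2, which has O1 as its oxygen. The second reactant is `Br[C:4]#[CH:5]`: the triple bond C4-C5 has bromine on C4 and hydrogen on C5. The product is `C[c:8]1[o:6][c:4](Br)[cH:5][c:2](=[O:1])[cH:9]1`, a six-membered ring that runs O6, C4, C5, C2, C9, C8. Two bonds form, O6-C4 and C2-C5, and none breaks. O6-C8 drops to a single bond, as does C9-C2. C8-C9 rises to a double bond, and the triple bond C4-C5 becomes a double bond. One set of geometries, optimised at B3LYP-D3(BJ)/def2-SVP, serves both levels; a reaction energy is the difference between the separate, relaxed molecules of the two sides; the comparison is of electronic energies in the gas phase. At B3LYP/def2-SVP this step's reaction energy is -61.3 kcal/mol; at B3LYP-D3(BJ)/def2-SVP it is -67.0 kcal/mol: a shift of -5.7 kcal/mol. Within the class, over 277 counted steps, the median shift is -6.0 kcal/mol, with eight of ten between -7.2 kcal/mol and -4.8 kcal/mol; among those counted, this step lies inside that span. With a further step of this class in hand, its reaction energy at B3LYP/def2-SVP less 6.0 kcal/mol stands for the one at B3LYP-D3(BJ)/def2-SVP, allowing 1.2 kcal/mol, that span's farthest reach from its median; the margin tells how well the one level can stand in for the other in this class, not how accurate either is. Worked on this step, -61.3 kcal/mol less 6.0 kcal/mol makes -67.3 kcal/mol, against -67.0 kcal/mol at B3LYP-D3(BJ)/def2-SVP; the two values lie 0.3 kcal/mol apart, inside the margin.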